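How high is the barrier when this ring leaves its chair? Turn to the drawing, and keep your eye on the labels.

`c12c(c[nH]c2cccc1)-c1nc([NH:5][C@H:1]2[CH2:4][C@H:3]([O:8]c3ccc(cc3)NC(/C=C/C)=O)[CH2:2][CH2:6][CH2:7]2)ncc1Cl`

You are looking at a six-membered carbon ring: C3 bonds to C2 and to C4, C2 to C6, C6 to C7, C7 to C1, and C1 closes back onto C4. That ring, C3-C2-C6-C7-C1-C4, is the moving part. On C3 you find O8, which leads out to a phenyl ring bearing an unsaturated amide arm; on C1 you find N5, which leads out to a chloropyrimidine carrying an indole. C4 lies between the carbons that hold these groups.

What kind of step is this? No bond forms or breaks: this is a cyclohexane ring leaving its chair. Where do the numbers come from? Both geometries and energies were taken from a neural network potential named OrbMol v2. Which chair do you begin with? The chair is the one in which O8 on C3 is axial and N5 on C1 is equatorial. The path starts from this chair, which need not be the lower one. Where does the motion lead? The ring starts as a chair and ends as a twist-boat.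

A forecaster looked at this drawing and began from the bare six-membered ring, with its half-chair-like crossing and a twist-boat lying well above the chair. The forecaster noted that one axial and one equatorial group on carbons joined through C4 are trans, and judged that they would shift this baseline only modestly. O8 was axial, but oxygen is small and its aryl group can rotate away, so the forecaster saw only a small penalty in the starting chair, partly released on twisting as O8 moved toward an isoclinal position. N5 began comfortable and seemed likely to pay little if pushed toward an isoclinal position, with its heteroaryl group pointing outward. The forecaster let the chloropyrimidine-indole unit and the acrylamide-bearing phenyl ring ride along, remote from the ring, and allowed folding of the aromatic arms or a weak contact between the hydrogen on N5 and O8 little effect across the path. The forecast was a barrier slightly below the parent value and a twist-boat slightly less uphill than in the parent.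

What reference lies behind the calculation? The potential stands in for ωB97M-V with def2-TZVPD. What happens to the shape of the ring? In the chair the total pucker of the ring is 0.57 Å, at the transition state 0.59 Å, in the twist-boat 0.77 Å. How do you read the energies? Gas-phase electronic energy is meant, measured from the starting form, save where noted. The path crosses a saddle point 10.4 kcal/mol above the start in electronic energy and carries a barrier of 10.5 kcal/mol in free energy at 298 K, low modes after Grimme. The barrier rests on a single starting conformer. Now set the forecast beside the result. The guess for the barrier in electronic energy, 10.0 kcal/mol, was 0.4 kcal/mol too low.

And where does the step end? The step ends 5.8 kcal/mol above its start in electronic energy. In free energy at 298 K, end minus start is 5.7 kcal/mol. The guess for the end minus the start in electronic energy, 4.8 kcal/mol, came out 1.0 kcal/mol too low. The twist-boat sits behind a return barrier of 4.6 kcal/mol in electronic energy. The step stops short of the opposite chair, which was not computed.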